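The reaction as drawn, `O=[N+]([O-])c1cccc([C@:2]2(C(F)(F)F)[CH2:6][C:5](=O)[O:9]2)c1>>O=[C:5]=[O:9].O=[N+]([O-])c1cccc([C:2](C(F)(F)F)=[CH2:6])c1`, carries a trifluoromethyl group and a phenyl ring on C2, and two hydrogens on the neighbouring C6. The step drawn here, read from left to right, is a loss of carbon dioxide from a beta-lactone ([2+2] cycloreversion to an alkene).

The reactant is a four-membered ring made up of C2, C6, C5 and O9. C5 is the carbonyl carbon of the ring ester: it bears a double-bonded oxygen outside the ring, and it is joined to the ring oxygen O9, which links it on to C2. C2 carries four different substituents, namely O9, C6, the trifluoromethyl group and the phenyl ring, and it is drawn with a defined configuration. The phenyl ring bears a nitro group meta to its bond to C2. C6 is a methylene group between C2 and C5, so it connects the substituted ring carbon to the carbonyl carbon. The nitro group, the phenyl ring and the trifluoromethyl group are drawn unchanged on both sides of the reaction, and the two hydrogens stay on C6.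

Two bonds of the ring break, C6-C5 and C2-O9. They are opposite edges of the ring, so their loss divides the molecule into two fragments. C6-C2 rises to a double bond, and O9-C5 rises to a double bond. In one product, C5 now bears two double-bonded oxygens, O9 and the former carbonyl oxygen, as carbon dioxide. In the other, C2 and C6 are the two ends of a new alkene: C2 bears the trifluoromethyl group and the phenyl ring, and C6 is a terminal methylene end.

Electronic energies in the gas phase, barriers from the reactant at its lowest located minimum; both levels on geometries from B3LYP-D3(BJ)/def2-SVP. 40.8 kcal/mol at B3LYP/def2-SVP, 39.8 kcal/mol at B3LYP-D3(BJ)/def2-SVP: this step's barrier moves by -1.0 kcal/mol between the two. For that change the class's median is -0.8 kcal/mol over 166 steps computed alike; eight of ten lie between -1.3 kcal/mol and -0.5 kcal/mol; this step lies inside that span. For a next step of this class computed alike: add the class's median to the barrier at B3LYP/def2-SVP and allow for 0.5 kcal/mol: so near the sum came to the barrier at B3LYP-D3(BJ)/def2-SVP in eight of ten or more of these steps. For this step too the sum came within the allowance: 40.0 kcal/mol, 0.2 kcal/mol from its barrier at B3LYP-D3(BJ)/def2-SVP.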